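I look at the drawing before anything else: `CS(=O)(=O)[N:4]=[N+:5]=[N-:3].C[C:1]#[C:6]CO>>CS(=O)(=O)[n:4]1[n:5][n:3][c:6](CO)[c:1]1C`. N4 is bonded to the sulfur of the methylsulfonyl group. N5 sits between N4 and N3, and N3 is the terminal nitrogen. C1 and C6 are the two alkyne carbons. The methyl group stands on C1. The hydroxymethyl group stands on C6. Two bonds form: N4-C1 and N3-C6. The atoms N4, N5, N3, C6 and C1 close a five-membered ring.

The step drawn here, read from left to right, is a 1,3-dipolar cycloaddition of an azide to an alkyne.

What height should I look for? The forecaster reasoned that both partners must distort before the new bonds gain much strength. It reasoned that the alkyne must bend at its linear carbons and the azide at its central nitrogen. The forecaster expected the methylsulfonyl group to make the azide more electrophilic and to pull the barrier down from that of an alkyl azide. The alkyl-type groups on the alkyne should raise its filled orbital slightly.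

And the energy of the whole step? The forecaster reasoned that gaining two new bonds and a stabilised ring for the loss of pi bonding would make the step strongly exothermic. It expected the electron-poor azide to cost the product ring a little stabilization.

Now I need a convention. Energies are given in electronic energy at ωB97M-V/def2-TZVP//B3LYP-D3(BJ)/def2-SVP in the gas phase and a barrier is counted from the separated molecules, unless something else is named. On that footing, the saddle point stands at a barrier of 18.4 kcal/mol above the separated molecules, in electronic energy at ωB97M-V/def2-TZVP//B3LYP-D3(BJ)/def2-SVP in the gas phase. The blind forecast of 19.0 kcal/mol for the barrier in electronic energy above the separated molecules at ωB97M-V/def2-TZVP//B3LYP-D3(BJ)/def2-SVP in the gas phase proved 0.6 kcal/mol too high, which counts as a hit.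

That is one number for this saddle point. I keep the structure and change the kind of energy. Zero-point energy comes in first, and I write down a barrier of 19.5 kcal/mol above the separated molecules, in electronic energy with zero-point energy at ωB97M-V/def2-TZVP//B3LYP-D3(BJ)/def2-SVP in the gas phase. With thermal terms I reach a barrier of 18.9 kcal/mol above the separated molecules, in enthalpy at ωB97M-V/def2-TZVP//B3LYP-D3(BJ)/def2-SVP in the gas phase. Free energy is next, and here I have a barrier of 32.6 kcal/mol above the separated molecules, in free energy (harmonic, 1 atm) at ωB97M-V/def2-TZVP//B3LYP-D3(BJ)/def2-SVP in the gas phase. Measured against the bare electronic value, the barrier, counted from the separated molecules, rises by 14.2 kcal/mol when free energy (harmonic, 1 atm) takes the place of electronic energy at B3LYP-D3(BJ)/def2-SVP in the gas phase.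

One more treatment remains. Low modes after Grimme place each vibration's entropy between that of a harmonic oscillator and that of a free rotor, nearer the rotor the softer the vibration, while zero-point energy and enthalpy stay harmonic. Applying it, I get a barrier of 33.0 kcal/mol above the separated molecules, in free energy (low modes after Grimme, 1 atm) at ωB97M-V/def2-TZVP//B3LYP-D3(BJ)/def2-SVP in the gas phase.

Now I change the standard state. The harmonic treatment gives a barrier of 30.7 kcal/mol above the separated molecules, in free energy (harmonic, 1 M) at ωB97M-V/def2-TZVP//B3LYP-D3(BJ)/def2-SVP in the gas phase. The Grimme treatment gives a barrier of 31.1 kcal/mol above the separated molecules, in free energy (low modes after Grimme, 1 M) at ωB97M-V/def2-TZVP//B3LYP-D3(BJ)/def2-SVP in the gas phase.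

Next I freeze the geometries and change the level. The barrier in electronic energy above the separated molecules in the gas phase, always with the saddle point and the minima on both sides as optimised at B3LYP-D3(BJ)/def2-SVP, comes to 11.3 kcal/mol at B3LYP-D3(BJ)/def2-SVP, 15.8 kcal/mol at B3LYP-D3(BJ)/def2-TZVP, 17.4 kcal/mol at ωB97X-D/6-311+G(d,p), 16.2 kcal/mol at ωB97X-D/def2-SVP and 18.4 kcal/mol at ωB97M-V/def2-TZVP. I take the shifts one at a time. Going from B3LYP-D3(BJ)/def2-SVP to ωB97X-D/def2-SVP//B3LYP-D3(BJ)/def2-SVP, in electronic energy in the gas phase, raises the barrier, counted from the separated molecules, by 4.9 kcal/mol. Going from B3LYP-D3(BJ)/def2-SVP to B3LYP-D3(BJ)/def2-TZVP//B3LYP-D3(BJ)/def2-SVP, in electronic energy in the gas phase, raises the barrier, counted from the separated molecules, by 4.5 kcal/mol. Going from B3LYP-D3(BJ)/def2-SVP to ωB97X-D/6-311+G(d,p)//B3LYP-D3(BJ)/def2-SVP, in electronic energy in the gas phase, raises the barrier, counted from the separated molecules, by 6.1 kcal/mol.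

Where does the step lead? The path ends with a -60.4 kcal/mol reaction energy between the minima at the two ends of the path, in electronic energy at ωB97M-V/def2-TZVP//B3LYP-D3(BJ)/def2-SVP in the gas phase. I also note a -57.7 kcal/mol reaction energy between the minima at the two ends of the path, in electronic energy at B3LYP-D3(BJ)/def2-SVP in the gas phase. The two sides give a -66.3 kcal/mol reaction energy between the separate, relaxed molecules of the two sides, in electronic energy at ωB97M-V/def2-TZVP//B3LYP-D3(BJ)/def2-SVP in the gas phase. The blind forecast of -62.0 kcal/mol for the reaction energy in electronic energy between the separate, relaxed molecules of the two sides at ωB97M-V/def2-TZVP//B3LYP-D3(BJ)/def2-SVP in the gas phase proved 4.3 kcal/mol too high.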